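`COC(=O)[C:5]#[N+:2][N-:7]C.Cl[C:1]#[CH:3]`

Start with the bonds. C5-C3 forms. N7-C1 forms. Those are the two new bonds, and nothing is drawn as breaking outright. Let me fix the names: partner A is `C[N-:7][N+:2]#[C:5]C(=O)OC`, which bears N2, C5 and N7, and partner B is `[CH:3]#[C:1]Cl`, which bears C1 and C3.

Now I read the structures. In partner A, C5 is triply bonded to N2, and N2 is bonded to N7. N2 carries the formal positive charge, N7 the formal negative one. C5 bears the ester group, N7 a methyl group. In partner B, C1 carries the chlorine and C3 carries the hydrogen. C5 joins C3 and N7 joins C1, so a ring closes. At the saddle point the reacting atoms C5, N2, N7, C1 and C3 form a ring of five atoms. The chlorine ends up next to the methylated nitrogen.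

What is open? How long are the two new bonds at the saddle point? How far has each come? Does the path hold an intermediate? Which partner gives electrons? What does bending each partner cost?

Geometry comes next. The optimised saddle point shows lengths of 2.34 Å for C5-C3 and 2.49 Å for N7-C1 at the transition state. For scale I set these beside the closed ring, which has C5-C3 at 1.42 Å at the product end of the path and N7-C1 at 1.37 Å.

Lengths are one view. I want bond orders as well, and here charges are IAO charges and bond orders are Wiberg bond orders in the IAO basis. In those terms the bond order of N7-C1 at the transition state, 0.14, is smaller than that of C5-C3, 0.20. Measured against the product, on average the two forming bonds stand at 14% of their change in bond order at the transition state. The alkyne bond keeps a C3-C1 bond order of 2.62. I commit on position: the transition state is early. As for an intermediate, the path runs in one stage.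

From here on I need energies. The convention: energies are given in free energy (low modes after Grimme, 1 M) at B3LYP-D3(BJ)/def2-SVP in the gas phase, unless something else is named, and a barrier is counted from the separated molecules.

Which way do the electrons go? The computed frontier orbitals speak to that: the gap from the HOMO of partner A to the LUMO of partner B, 7.5 eV, is larger than the gap from the HOMO of partner B to the LUMO of partner A, 6.3 eV. The charge count at the saddle point is another matter, and there partner A has given up 0.03 e of charge at the transition state.

What does shaping the partners cost? On that point the electronic distortion energy of partner B at B3LYP-D3(BJ)/def2-SVP in the gas phase, 4.6 kcal/mol, is smaller than that of partner A, 10.1 kcal/mol. What comes back from their contact? In the calculation, the 10.1 kcal/mol of electronic energy to distort partner A, the 4.6 kcal/mol of electronic energy to distort partner B and the electronic interaction energy of -10.8 kcal/mol between them add up to the barrier of 3.9 kcal/mol in electronic energy above the separated molecules at B3LYP-D3(BJ)/def2-SVP in the gas phase.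

How high is the climb in free energy? I get a 13.7 kcal/mol barrier in free energy (low modes after Grimme, 1 M) above the separated molecules at B3LYP-D3(BJ)/def2-SVP in the gas phase. Where does the step end? The ring closure finishes with a reaction energy of -102.7 kcal/mol in free energy (low modes after Grimme, 1 M) between the separate, relaxed molecules of the two sides at B3LYP-D3(BJ)/def2-SVP in the gas phase.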